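`CC1(c2cccnc2)C[C:9](=[O+:6][O-:8])C1`

C9 is a member of a four-membered carbon ring and stands between two methylene groups; across that ring sits a carbon bearing a methyl group and a pyridine ring. Outside the ring, C9 carries a chain of two oxygens, O6 with a formal positive charge and O8 with a formal negative one. The step as drawn is `CC1(c2cccnc2)C[C:9](=[O+:6][O-:8])C1>>CC1(c2cccnc2)C[C:9]2(C1)[O:6][O:8]2`. The step drawn here, read from left to right, is a closure of a carbonyl oxide to a dioxirane.

Which bonds have to change? C9-O8 forms, and C9-O6 drops to a single bond. The product holds a three-membered ring of one carbon and two oxygens, that carbon is shared with the four-membered ring, and both formal charges are gone.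

How close has the end oxygen come to the carbon at the saddle point? The optimised structure has C9-O8 measuring 1.97 Å at the transition state, set against C9-O8 measuring 1.38 Å at the product end of the path.

How far have the two bonds moved by then? By bond order is meant the Wiberg bond order in the IAO basis, by charge the IAO charge, at B3LYP-D3(BJ)/def2-SVP. The saddle point carries C9-O8 with a bond order of 0.37 at the transition state and C9-O6 with a bond order of 1.38. C9-O8 stands at 12% of its change in bond order, and this is an early transition state.

What happens to the charges on the two atoms that are joining? For C9 the calculation sets a charge of 0.31 e on C9 at the reactant end of the path beside a charge of 0.43 e on C9 at the transition state. O8 has a charge of -0.46 e on O8 at the reactant end of the path beside a charge of -0.43 e on O8 at the transition state.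

Does the path stop at an intermediate on the way? The path has a single stage.

How high is the climb, and where does the step end? Unless something else is named, an energy here is an electronic energy at ωB97M-V/def2-TZVP on geometries from B3LYP-D3(BJ)/def2-SVP in the gas phase and a barrier is counted from the minimum at the reactant end of the path. The climb comes out as a barrier that comes to 17.9 kcal/mol in electronic energy above the minimum at the reactant end of the path at ωB97M-V/def2-TZVP//B3LYP-D3(BJ)/def2-SVP in the gas phase. With the three-membered ring closed, the calculation arrives at a -26.0 kcal/mol reaction energy in electronic energy between the minima at the two ends of the path at ωB97M-V/def2-TZVP//B3LYP-D3(BJ)/def2-SVP in the gas phase.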